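`COc1ccc([C:7]2=[CH:4][C@H:8]([SiH3:1])[CH:2]=[CH:5]2)cc1`

You have two bonds to watch from the outset: Si1-C2 has to be made and Si1-C8 has to be broken, in the reaction `COc1ccc([C:7]2=[CH:4][C@H:8]([SiH3:1])[CH:2]=[CH:5]2)cc1>>COc1ccc([C:7]2=[CH:5][C@@H:2]([SiH3:1])[CH:8]=[CH:4]2)cc1`. As drawn, from left to right, this step is a [1,5]-sigmatropic shift of a silyl group around a cyclopentadiene ring.

What is the reactant? It is a single molecule built on a ring of five carbons, which run C7, C4, C8, C2, C5 around the ring and back to C7. The double bonds are drawn between C7 and C4 and between C2 and C5. C7 carries a para-methoxyphenyl group and no hydrogen, while C4, C2 and C5 each carry one hydrogen. What sits at C8? It is the saturated carbon of the ring, and it bears Si1 with its three hydrogens, one hydrogen of its own, and its ring neighbours C4 and C2. With four different substituents, C8 is a stereocentre.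

Where does Si1 go? It goes to C2, the ring neighbour of C8 that is also bonded to C5. C8 and C2 stay joined to each other. How far is the aryl-bearing carbon from the two ends of the shift? C7 is two ring bonds from C8 by way of C4, and two ring bonds from C2 by way of C5. No bond of the para-methoxyphenyl group stands among the changes.

What about the ring's double bonds? In the same step, C8-C4 rises to a double bond and C5-C7 rises to a double bond, while C2-C5 drops to a single bond and C7-C4 drops to a single bond. In the product, C2 is the saturated ring carbon and the stereocentre: it now bears Si1 and its one hydrogen, and C8 now bears a single hydrogen.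

Barriers from the reactant at its lowest located minimum, in electronic energy, in the gas phase, on geometries optimised at B3LYP-D3(BJ)/def2-SVP. The barrier of this step: 15.0 kcal/mol at B3LYP/def2-SVP; 14.6 kcal/mol at B3LYP-D3(BJ)/def2-SVP; the move, -0.4 kcal/mol. Over 212 steps of the class, computed alike, that change has a median of -0.4 kcal/mol; its middle eight tenths run from -1.1 kcal/mol to +0.4 kcal/mol: this step lies inside that span. Between B3LYP/def2-SVP and B3LYP-D3(BJ)/def2-SVP the class's median move is small, -0.4 kcal/mol: on a next step of this class computed alike it is the allowance that counts: 0.8 kcal/mol around the barrier at B3LYP/def2-SVP with the median added, as in eight of ten or more of these steps. Held against this step: the sum, 14.6 kcal/mol, lies 0.0 kcal/mol from the barrier at B3LYP-D3(BJ)/def2-SVP, 14.6 kcal/mol: inside the allowance.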